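Bonds to make and bonds to cut back to single, by label, straight off the drawn reaction: `CO[C:3](C)=[C:5]=O.FC(F)C[CH:8]=[O:9]>>CO[C@@:3]1(C)[C:5](=O)[O:9][C@@H:8]1CC(F)F`. As drawn, from left to right, this step is a [2+2] cycloaddition of a ketene with a carbonyl compound to a beta-lactone. Two bonds form: C3-C8 and C5-O9. C3-C5 drops to a single bond, and C8-O9 drops to a single bond.

The ketene is `CO[C:3](C)=[C:5]=O`. Its cumulated chain runs from C3 through C5 to an unlabelled oxygen, with a double bond at each link. C3 is the substituted end: it bears a methoxy group and a methyl group, and no hydrogen. C5 bears nothing beyond C3 and that oxygen. The methoxy oxygen is unlabelled as well, and its bond to C3 stays as drawn.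

The partner is the aldehyde `FC(F)C[CH:8]=[O:9]`. C8 is the aldehyde carbon: it bears one hydrogen, the doubly bonded O9 and a methylene group. That methylene leads on to an end carbon with two fluorines and one hydrogen. No bond of this side chain changes. O9 bears nothing beyond C8. All three structures are neutral as drawn, and the product keeps every atom of the two reactants.

The product is `CO[C@@:3]1(C)[C:5](=O)[O:9][C@@H:8]1CC(F)F`. New in it is a four-membered ring of C3, C5, O9 and C8. C5 is now a ring carbonyl carbon, bearing its unlabelled oxygen and O9. C3 now bears four different groups, and so does C8, with its hydrogen and side chain beside O9 and C3. Both are drawn as stereocentres.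

The geometries come from B3LYP-D3(BJ)/def2-SVP; the barriers, electronic energies in the gas phase, count from the separated molecules. 16.5 kcal/mol at M06-2X/def2-TZVP, 15.1 kcal/mol at ωB97M-V/def2-TZVP: this step's barrier moves by -1.4 kcal/mol between the two. That move has a median of -0.9 kcal/mol in its class (357 steps computed alike) and runs from -1.3 kcal/mol to 0.0 kcal/mol in eight of ten: this step lies under the lower end of that span. The barrier at M06-2X/def2-TZVP with the class's median added came within 0.9 kcal/mol of the barrier at ωB97M-V/def2-TZVP in eight of ten or more of these steps: allow for as much on a next step of the class. For this step too the sum came within the allowance: 15.6 kcal/mol, 0.5 kcal/mol from its barrier at ωB97M-V/def2-TZVP.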